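You read a methyl group on a doubly bonded carbon in each of the two molecules: `C/[CH:6]=[CH:9]\[CH3:4].C/[CH:7]=[N:3]/O>>C[CH:6]([CH:9]=[CH2:4])[CH:7](C)[NH:3]O`. A carbon-carbon bond forms, a hydrogen-nitrogen bond forms, a carbon-hydrogen bond breaks, a carbon-carbon single bond becomes a double bond, a carbon-carbon double bond becomes a single bond and a carbon-nitrogen double bond becomes a single bond: this step and the other members of its class, steps that start from two molecules, taken from a public data set and computed anew, share this pattern of bonds. The class takes in which changing bonds share an atom and leaves out all else in a structure; in size the members go up to 10 non-hydrogen atoms.

What stands on the left-hand side? One molecule is an alkene, cis as drawn. Its double bond joins C6 and C9; C6 bears a hydrogen and a methyl group, and C9 bears a hydrogen and the methyl carbon C4, which carries H4 among its three hydrogens. The other molecule is the oxime of acetaldehyde. Its double bond joins C7 and N3; C7 bears a hydrogen and a methyl group, and N3 bears a hydroxyl group. Which atoms join up? You link C6 of the alkene to C7 of the oxime: C7-C6 forms. And where does H4 end up? On the oxime nitrogen: C4-H4 breaks and N3-H4 forms. Which bonds change their order? C9-C6 drops to a single bond, C4-C9 rises to a double bond, and C7-N3 drops to a single bond. At the saddle point the reacting atoms C6, C9, C4, H4, N3 and C7 form a ring of six atoms. In the product, C6 bears a vinyl group built from C9 and C4, and N3 bears the former H4 beside its hydroxyl group.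

The two barriers told here count from the separated molecules; in this class two molecules meet at the saddle point; all at B3LYP-D3(BJ)/def2-SVP, geometries and harmonic frequencies too, as ideal gases at 298.15 K and 1 atm each. Zero-point energy, thermal enthalpy and entropy all change on the way up; the first two changes, and minus the temperature times the third, make the electronic barrier a free energy of activation. This step's barrier: 30.3 kcal/mol in electronic energy, 42.3 kcal/mol in free energy; the correction is +12.0 kcal/mol. +13.8 kcal/mol is the entropy term by itself: where two molecules moved and turned freely, one unit does so at the saddle point, and the rest has become vibration. Four in five of 34 counted steps of the class show a correction from +10.7 kcal/mol to +12.2 kcal/mol, median +11.7 kcal/mol; this step's correction lies inside that range. On a further step of the class add 11.7 kcal/mol to the electronic barrier and keep a margin of 1.0 kcal/mol: that held in at least four of five counted steps. The rule's answer for this step is 42.0 kcal/mol, the calculated barrier 42.3 kcal/mol; they part by 0.3 kcal/mol: inside the margin. B3LYP-D3(BJ)/def2-SVP puts this step's electronic barrier too low: on the same geometries ωB97M-V/def2-TZVP gives 37.6 kcal/mol.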